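Let us put the drawn step on the board: `c1c(c(cc(c1)NC(N1CCCC1)=O)-c1nc2n(cc1)c(N([C:7]([O:9][C:4]([CH3:1])(C)C)=[O:2])[C@@H](C)COC)cn2)F>>n1c2n(ccc1-c1cc(ccc1F)NC(=O)N1CCCC1)c(N([C@@H](C)COC)[C:7](=[O:9])[OH:2])cn2.C[C:4](=[CH2:1])C`. We begin with the groups around the reacting atoms. C7 is a carbonyl carbon. It carries O2 by a double bond, O9 by a single bond, and a nitrogen that bears a fused ring system and a branched alkyl chain. O9 is joined to C4, a tertiary carbon with two methyl groups besides C1. C1 is a methyl carbon, and H1 is one of its hydrogens.

The drawing shows a loss of isobutene from a tert-butyl carbamate.

As drawn, O2-H1 forms, O9-C4 breaks and C1-H1 breaks. C7-O2 becomes single, while C7-O9 and C4-C1 each rise to a double bond.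

What should we expect from these structures? The forecaster reasoned that a tertiary C4 could hold much of a positive charge. It expected O9 to share the negative charge with O2. It pictured a tight ion pair at the saddle point. O9-C4 should be strongly stretched there because that cleavage should run ahead of proton transfer. The forecaster expected H1 to sit between C1 and O2, slightly nearer O2, since a basic carbonyl oxygen would pull on an acidified methyl hydrogen. The forecaster reasoned that the gas phase would offer no stabilisation of the separating charges. It judged that the effects of the groups on nitrogen should largely offset each other.

Now the geometry. The Wiberg bond orders stem from GFN2-xTB. The reactant has O9-C4 of length 1.47 Å at the reactant end of the path and C1-H1 measuring 1.09 Å in the path's first minimum. The saddle point shows O2-H1 measuring 1.40 Å and O9-C4 at 2.19 Å and C1-H1 at 1.26 Å. H1 sits nearer C1 there, so the guess that it would be slightly nearer O2 did not hold. The product side gives an O2-H1 distance of 0.98 Å in the path's last minimum.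

The blind guess of 1.30 Å for O2-H1 at the transition state ended up 0.10 Å too short. The guess of 2.35 Å for O9-C4 was 0.16 Å too long.

Next we set out O2-H1 with a bond order of 0.29, O9-C4 with a bond order of 0.19 and C1-H1 with a bond order of 0.53. Around C7 and C4 we find C7-O2 with a bond order of 1.34, C7-O9 with a bond order of 1.43 and C4-C1 with a bond order of 1.37.

How high is the climb? The origin of both energies and geometries is OrbMol v2 (a neural network potential). The potential imitates ωB97M-V with def2-TZVPD. Each electronic energy carries a correction from a small network taught on similar steps at the potential's target DFT level. Gas-phase electronic energy is meant, measured from the starting minimum. The calculation arrives at an activation barrier of 42.5 kcal/mol. The blind guess of 39.0 kcal/mol for the barrier turned out 3.5 kcal/mol too low. The barrier is that of one initial conformer.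

Where does the step come out? For the step as a whole we have a reaction energy of 13.1 kcal/mol, from one end of the path to the other, where the products stay together as one complex. The electronic energies include no zero-point energy, and a hydrogen moves in this step.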